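`Nc1oc[cH:1][n:9]1`

On the reacting carbon C1 of this oxazole sits one hydrogen, H1, and next to it in the ring stands N9, a ring nitrogen with no hydrogen, whose other neighbour is the carbon carrying the amino group: `Nc1oc[cH:1][n:9]1>>Nc1[o+]c[c-:1][nH:9]1`. A hydrogen-nitrogen bond forms and a carbon-hydrogen bond breaks: this step and the other members of its class, steps that start from one molecule, taken from two public data sets and computed anew, share this pattern of bonds. The sorting looks at the changing bonds and at which of them share an atom, at nothing beyond in the molecule; the members hold up to 9 non-hydrogen atoms. The reactant, `Nc1[n:9][cH:1]co1`, is a neutral five-membered ring of three carbons, one oxygen and one nitrogen, and the amino-bearing carbon stands between the oxygen and N9. The third partner of C1 is the remaining ring carbon, which carries a hydrogen of its own and is bonded to the ring oxygen. H1 starts on C1 and ends on N9, two atoms bonded directly to each other in the ring. The C1-H1 bond breaks and the N9-H1 bond forms, and no second molecule takes part. The product, `Nc1[nH:9][c-:1]c[o+]1`, is new in three places: C1 bears no hydrogen and a formal negative charge, N9 bears the former H1, and the ring oxygen carries a formal positive charge. The two formal charges sit on atoms of the ring, and the molecule as a whole is neutral. Barriers from the minimum at the reactant end of the path, in electronic energy, in the gas phase, on geometries optimised at B3LYP-D3(BJ)/def2-SVP. 88.8 kcal/mol at M06-2X/def2-TZVP, 88.0 kcal/mol at ωB97M-V/def2-TZVP: this step's barrier moves by -0.8 kcal/mol between the two. The 223 steps of its class computed alike show -1.2 kcal/mol in the median for that change, eight of ten between -2.5 kcal/mol and 0.0 kcal/mol: this step lies inside that span. Here the allowance outweighs the class's median move, -1.2 kcal/mol; what carries over to a next step computed alike is the barrier at M06-2X/def2-TZVP plus the class's median, with an allowance of 1.3 kcal/mol, as an estimate of the barrier at ωB97M-V/def2-TZVP: in the class itself that held for eight of ten or more of the steps. With nothing added this step's barriers at M06-2X/def2-TZVP and at ωB97M-V/def2-TZVP lie 0.8 kcal/mol apart; with the median added the sum reads 87.6 kcal/mol and misses by 0.4 kcal/mol: within the allowance. The 223 steps counted include this step.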